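`N/[C:2](N[CH:4]=[O:1])=[CH:7]\O`

A: Four atoms carry the whole change: C2, C4, O1 and C7, and at the saddle point they form a ring of four atoms. The step is `N/[C:2](N[CH:4]=[O:1])=[CH:7]\O>>N[C:2]12N[C@@H:4]1[O:1][C@@H:7]2O`.

B: Read the open chain for me.

A: In `N/[C:2](=[CH:7]\O)N[CH:4]=[O:1]`, C2 bears an amino group and is double-bonded to C7, which bears a hydroxyl group. A nitrogen links C2 to the formyl carbon C4, and C4 is double-bonded to O1.

B: So two double bonds meet. Which atoms join?

A: C2-C4 forms, and C7-O1 forms. C2-C7 drops to a single bond, and C4-O1 drops to a single bond.

B: And the product?

A: `N[C:2]12N[C@@H:4]1[O:1][C@@H:7]2O` is bicyclic. C2, the linking nitrogen and C4 make a three-membered ring. C2, C4, O1 and C7 make a four-membered ring, and the two rings share C2-C4.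

B: How high is the climb, and how does the number move when the level changes?

A: A convention comes before any energy: the level is B3LYP-D3(BJ)/def2-SVP in the gas phase and the energies are given in electronic energy, unless something else is named; a barrier is counted from the minimum at the reactant end of the path. The geometries of the saddle point and of the minima on both sides come from that level, and the other levels are single points on them. At the home level the calculation gives an 85.9 kcal/mol barrier in electronic energy above the minimum at the reactant end of the path at B3LYP-D3(BJ)/def2-SVP in the gas phase.

B: Then the other levels, one by one.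

A: The same calculation with the dispersion term left off gives an 86.0 kcal/mol barrier in electronic energy above the minimum at the reactant end of the path at B3LYP/def2-SVP//B3LYP-D3(BJ)/def2-SVP in the gas phase.

B: Next level?

A: There the calculation gives an 85.1 kcal/mol barrier in electronic energy above the minimum at the reactant end of the path at M06-2X/def2-TZVP//B3LYP-D3(BJ)/def2-SVP in the gas phase.

B: And the remaining one?

A: For that the calculation gives an 83.0 kcal/mol barrier in electronic energy above the minimum at the reactant end of the path at ωB97M-V/def2-TZVP//B3LYP-D3(BJ)/def2-SVP in the gas phase.

B: What of the reaction energies, in the same order?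

A: The calculation gives a reaction energy in electronic energy between the minima at the two ends of the path at B3LYP-D3(BJ)/def2-SVP in the gas phase that comes to 55.0 kcal/mol. Next comes a reaction energy in electronic energy between the minima at the two ends of the path at B3LYP/def2-SVP//B3LYP-D3(BJ)/def2-SVP in the gas phase that comes to 54.7 kcal/mol. Then the calculation gives a reaction energy in electronic energy between the minima at the two ends of the path at M06-2X/def2-TZVP//B3LYP-D3(BJ)/def2-SVP in the gas phase that comes to 46.0 kcal/mol. The fourth value is a reaction energy in electronic energy between the minima at the two ends of the path at ωB97M-V/def2-TZVP//B3LYP-D3(BJ)/def2-SVP in the gas phase that comes to 45.8 kcal/mol.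

B: Now the barrier shifts against the geometry's own level.

A: In electronic energy in the gas phase, the change from B3LYP-D3(BJ)/def2-SVP to B3LYP/def2-SVP//B3LYP-D3(BJ)/def2-SVP moves the barrier, counted from the minimum at the reactant end of the path, by 0.1 kcal/mol, which counts as about the same.

B: Go on.

A: In electronic energy in the gas phase, the change from B3LYP-D3(BJ)/def2-SVP to M06-2X/def2-TZVP//B3LYP-D3(BJ)/def2-SVP moves the barrier, counted from the minimum at the reactant end of the path, by 0.8 kcal/mol, which counts as about the same.

B: And the fourth level?

A: In electronic energy in the gas phase, the change from B3LYP-D3(BJ)/def2-SVP to ωB97M-V/def2-TZVP//B3LYP-D3(BJ)/def2-SVP lowers the barrier, counted from the minimum at the reactant end of the path, by 2.9 kcal/mol.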